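`O=C1CC[N+:7](=[CH2:8])[N-:3]1.C[C:1](C=O)=[CH2:4]>>C[C@:1]1(C=O)[N:3]2C(=O)CC[N:7]2[CH2:8][CH2:4]1`

`O=C1CC[N+:7](=[CH2:8])[N-:3]1.C[C:1]([N+](=O)[O-])=[CH2:4]>>C[C@:1]1([N+](=O)[O-])[N:3]2C(=O)CC[N:7]2[CH2:8][CH2:4]1`

One class holds both reactions shown: taken from left to right as drawn, either one is a 1,3-dipolar cycloaddition of an azomethine imine to an alkene.

One group separates the two reactions: the formyl member has a formyl group on C1 where the nitro member has a nitro group. On the left-hand side of each stand two molecules. One, the same in both members, is a five-membered ring holding a carbonyl group and two adjacent nitrogens; N7 carries the positive charge and a double bond to the methylene carbon C8 outside the ring, and N3 carries the negative charge. The other is the alkene, with a double bond between C1, which bears a methyl group and the changed group, and the terminal methylene carbon C4. On the right-hand side of each stands one molecule with two five-membered rings that share a nitrogen-nitrogen bond. The bonds it has that the left-hand side lacks are C8-C4 and N3-C1. C8-N7 drops to a single bond, C4-C1 drops to a single bond, and the charges on N7 and N3 are gone. The changed group sits on C1 on both sides: directly on an atom whose bonds change, and on the right-hand side that atom is a ring carbon bonded to N3.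

Either member's reaction energy is a difference between the separate, relaxed molecules of the two sides: right-hand side less left-hand side; lower means further towards the negative; at 1.0 kcal/mol or less apart, two reaction energies are too close to call; neither the level nor the medium changes: each number is a reaction energy at B3LYP-D3(BJ)/def2-SVP in the gas phase; the four numbers rest on the structures optimised at B3LYP-D3(BJ)/def2-SVP, on which the harmonic frequencies are computed at the same level; free energy is meant at 298.15 K, with each molecule as an ideal gas at 1 atm; both reactions join two molecules into one; the entropy lost with the free motion of two molecules enters only the free energy, with a plus sign.

The formyl member's reaction energy in electronic energy amounts to -39.4 kcal/mol, the nitro member's to -46.6 kcal/mol: a difference of 7.2 kcal/mol, and the nitro member lies lower.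

In free energy the reaction energy of the formyl member is -20.8 kcal/mol and that of the nitro member -27.5 kcal/mol; the nitro member's reaction energy is the lower of the two, by 6.7 kcal/mol.

The nitro member's reaction energy less the formyl member's equals the energy of an exchange on paper, in which the nitro member's reaction runs forwards and the formyl member's backwards.

The shifts from electronic energy to free energy are +18.6 kcal/mol (the formyl member) and +19.1 kcal/mol (the nitro member): the difference goes from -7.2 kcal/mol to -6.7 kcal/mol, a change of 0.5 kcal/mol.

In this class, where 288 pairs of 303 reactions are counted, one reaction energy shifts by 18.9 kcal/mol and a pair's difference by 0.5 kcal/mol (median sizes); in eight pairs out of ten the difference changes by 0.9 kcal/mol at most; for the 200 pairs that can be ranked in electronic energy, the ranking in free energy is the same in 175, reversed in none and too close to call in 25; this pair was itself counted for the class.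

If a further pair from the class is to be judged, estimate the difference in free energy by the one in electronic energy; eight times out of ten the two lie within 0.9 kcal/mol; the lower member stays the lower in 175 of 200 pairs that can be ranked; for a single reaction energy the median shift is 18.9 kcal/mol: at least twice a difference's 0.5 kcal/mol; whether the harmonic treatment is right in itself, these counts do not say.

The rule, applied to this pair, misses by 0.5 kcal/mol, within the 0.9 kcal/mol allowed; and the nitro member keeps the lower reaction energy from electronic energy to free energy.

How often such an estimate holds was counted on some computed cases of the class; for further cases it may hold less often.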